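`FC(F)(F)c1cccc(-c2ccc[c:8]([N:1]=[N+:3]=[N-:4])[n:5]2)c1`

The azide group sits on C8 of a pyridine ring, and the ring nitrogen N5 is the direct neighbour of C8. The azide chain runs from C8 through N1 and N3 to the terminal atom N4; as drawn, N3 carries a formal positive charge and N4 a formal negative charge. On the other side of N5 stands a ring carbon that bears an aryl group. The three remaining carbons of the pyridine each carry a hydrogen. The aryl group is a phenyl ring with a trifluoromethyl group meta to the bond that joins it to the pyridine. The reactant is `FC(F)(F)c1cccc(-c2ccc[c:8]([N:1]=[N+:3]=[N-:4])[n:5]2)c1`. In this structure, N5, C8, N1, N3 and N4 make up an open chain, with N5 at one end and N4 at the other. The reaction joins these two ends: the new bond N5-N4 forms, and C8-N1 gains double-bond character. No bond breaks as drawn. The whole change is written `FC(F)(F)c1cccc(-c2ccc[c:8]([N:1]=[N+:3]=[N-:4])[n:5]2)c1>>FC(F)(F)c1cccc(-c2ccc[c:8]3[n:1][n:3][n:4][n:5]23)c1`. The product, `FC(F)(F)c1cccc(-c2ccc[c:8]3[n:1][n:3][n:4][n:5]23)c1`, is a neutral fused bicycle with no separated formal charges. Its new tetrazole ring has five members, four nitrogens and one carbon, and shares one edge with the six-membered ring of the former pyridine. In the product, N5 is bonded to three atoms: C8, N4 and the carbon that bears the aryl group. That aryl group keeps its place on the six-membered ring, directly beside the shared nitrogen, and the trifluoromethyl group stays meta on the phenyl ring. This reaction's class has a card, which rests on 40 reactions of our own computing; each is, as drawn, an azide-tetrazole ring closure, and has a path that joins its two ends; all of them start from a 2-azidopyridine with a group at position 6. A barrier counts from the minimum at the reactant end of the path; all energies are electronic, at ωB97M-V/def2-TZVP//B3LYP-D3(BJ)/def2-SVP in the gas phase. The card's barriers have a median of 20.2 kcal/mol; eight of ten lie between 19.6 kcal/mol and 22.3 kcal/mol. As an estimate for a member left out, the median of the others has a mean absolute error of 0.9 kcal/mol; for 88% of the members it lies within two kcal/mol. Made without this reaction, the estimate is 20.2 kcal/mol. Calculated, the barrier is 20.2 kcal/mol. This barrier lies inside the span in which eight of ten of the card's barriers lie. The estimate came out exactly right, to the tenth; the card's mean error is 0.9 kcal/mol. At the saddle point, N5-N4 measures 1.89 Å to 1.98 Å in eight of ten of the card's reactions, 1.96 Å by the card's estimate and 1.96 Å in the calculation. Judged by how far the bond changes have come, the transition state is early.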